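Which bonds change in `COC(=O)[C:2]([C:8](CC#N)=[CH2:5])=[N+:3]=[N-:7]>>COC(=O)[C:2]1=[C:8](CC#N)[CH2:5][N:7]=[N:3]1`, what stands on each side, and where does this step lie in its class?

The one bond to be made is C5-N7, joining the methylene end of the vinyl unit to the outer nitrogen of the diazo group. As drawn, from left to right, this step is a 1,5-electrocyclisation of a vinyldiazo compound to a 3H-pyrazole.

The reactant is an open-chain diazo ester. C2 carries the methyl ester group and is bonded to C8 and, by a double bond, to N3, which is doubly bonded in turn to N7. N3 bears a formal positive charge and N7 a formal negative charge. C8 carries the cyanomethyl group and is doubly bonded to C5, a carbon with two hydrogens. The product is a ring of five atoms, three carbons and two nitrogens, with no formal charges. No bond between two atoms is broken outright. C5-C8 drops to a single bond, and C8-C2 rises to a double bond. In the product, C5 is a ring methylene bonded to C8 and N7, N7 is doubly bonded to N3, and N3 is singly bonded to C2.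

All energies are electronic energies in the gas phase; reaction energies are differences between the reactant and the product, each at its lowest located minimum; one set of geometries, optimised at B3LYP-D3(BJ)/def2-SVP, serves both levels. The reaction energy of this step is -4.5 kcal/mol at M06-2X/def2-TZVP, -8.6 kcal/mol at ωB97M-V/def2-TZVP: a shift of -4.1 kcal/mol. For this class (97 counted steps), shifts run from -4.5 kcal/mol to -3.5 kcal/mol in eight cases of ten, with a median of -3.8 kcal/mol; this step is among those counted and lies inside that span. With a further step of this class in hand, take 3.8 kcal/mol off its reaction energy at M06-2X/def2-TZVP to estimate the one at ωB97M-V/def2-TZVP, with a margin of 0.7 kcal/mol (how far the span above reaches from its median); what the margin covers is the shift's spread among the counted steps, not the error of either level. Worked on this step, -4.5 kcal/mol less 3.8 kcal/mol makes -8.3 kcal/mol; the value computed at ωB97M-V/def2-TZVP is -8.6 kcal/mol, a gap of 0.3 kcal/mol, inside the margin.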